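Which bonds have to be made and broken in `C[C@:1]1(Cl)[CH:8]=[CH:6][O:9]1>>C/[C:1](Cl)=[CH:8]\[CH:6]=[O:9]`?

As drawn, from left to right, this step is a four-electron ring opening of a 2H-oxete.

Which bonds change? One bond breaks: O9-C1, the link that closes the ring of the reactant. O9-C6 rises to a double bond, C8-C1 rises to a double bond, and C6-C8 drops to a single bond.

What is the reactant? It is a four-membered ring of C1, C8, C6 and O9, with its double bond between C6 and C8. C1 is a stereocentre bearing a methyl group and a chlorine atom. C6 and C8 each carry one hydrogen.

What is the product? It is an open chain, an unsaturated aldehyde, with C6 as the carbonyl carbon and O9 as the carbonyl oxygen. C1 keeps its methyl group and chlorine atom, and the drawing places the methyl group cis to C6.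

The barriers told here are electronic energies, all at B3LYP-D3(BJ)/def2-SVP; a barrier is counted from the reactant at its lowest located minimum; the geometries are those optimised in the gas phase, and a solvent model enters by single-point energies on them.

This step has a barrier of 19.8 kcal/mol in a conductor-like polarizable continuum model of acetonitrile and one of 20.2 kcal/mol in the SMD (solvation model based on density) continuum model of acetonitrile, and the shift is +0.4 kcal/mol.

In the class as counted, 318 steps, the shifts centre on a median of +0.3 kcal/mol, with eight of ten inside +0.1 kcal/mol to +0.5 kcal/mol; this step, itself counted, lies within that span.

Where a further step of this class comes in, to get the barrier in the SMD model of acetonitrile, add 0.3 kcal/mol to the one in the conductor-like model of acetonitrile; the margin that goes with the estimate is 0.2 kcal/mol (so far does the span reach from its median); the margin is as wide as the shift scatters in the class and says nothing of a model's accuracy; with 0.2 kcal/mol of margin on 0.3 kcal/mol, eight cases of ten share the sign of the shift, while its size runs from +0.1 kcal/mol to +0.5 kcal/mol.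

This step's barrier by the rule is 19.8 kcal/mol plus 0.3 kcal/mol, which is 20.1 kcal/mol; the calculation in the SMD model of acetonitrile gives 20.2 kcal/mol, a distance of 0.1 kcal/mol, inside the margin; the barrier in the conductor-like model of acetonitrile, left as it is, lies 0.4 kcal/mol from the value computed in the SMD model of acetonitrile.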